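`CC(=O)[C:7]#[N+:6][S-:3].c1csc([CH:9]=[O:8])c1`

Which bonds have to be made here, and between which atoms? You have to make C7-C9 and S3-O8, and you can find all four atoms in `CC(=O)[C:7]#[N+:6][S-:3].c1csc([CH:9]=[O:8])c1>>CC(=O)[C:7]1=[N:6][S:3][O:8][C@@H:9]1c1cccs1`. As drawn, from left to right, this step is a 1,3-dipolar cycloaddition of a nitrile sulfide to a carbonyl group. This way round is one of two ways in which these two partners could add; calculation alone does not settle which way such partners take in an experiment. What are you looking at on the left? One molecule holds a chain of three atoms, C7, N6 and S3, with a triple bond from C7 to N6, a formal positive charge on N6 and a formal negative charge on S3. An acetyl group stands on C7. The other molecule is an aldehyde: C9 carries one hydrogen, a double bond to O8 and a thiophene ring, joined through the ring carbon next to the ring sulfur. What happens at the carbon end of the chain? C7-C9 forms, and C7-N6 drops to a double bond. And at the sulfur end? S3-O8 forms, and C9-O8 drops to a single bond. What do you have on the right? You have a neutral ring of five atoms, in the order C7, N6, S3, O8, C9. C9 is now a stereocentre, with hydrogen, O8, C7 and the thiophene ring as its four partners. All barriers rest on electronic energies from B3LYP-D3(BJ)/def2-SVP; a barrier is counted from the separated molecules; nothing was optimised in a solvent model: the gas-phase geometries are kept, and the energy in such a model is computed on them as they are. This step's barrier stands at 10.7 kcal/mol in the gas phase and at 13.8 kcal/mol in a conductor-like polarizable continuum model of acetonitrile; the shift with the change of medium is +3.1 kcal/mol. Taking the 49 counted steps of the class together, the barrier shifts by a median of +3.8 kcal/mol, in eight of ten steps by +2.1 kcal/mol to +5.4 kcal/mol; this step does not belong to those counted and lies within that span; like most steps that carry a note of their own, this step was left out of the count. Should a further step of the class come up, the class's rule gives that step's barrier in the conductor-like model of acetonitrile as the one in the gas phase plus 3.8 kcal/mol, in most cases within 1.7 kcal/mol, the farthest that the span runs from its median; the margin speaks of the shift alone and leaves open whether the continuum model is right. Worked through for this step, 10.7 kcal/mol plus 3.8 kcal/mol equals 14.5 kcal/mol, beside 13.8 kcal/mol computed in the conductor-like model of acetonitrile, a distance of 0.7 kcal/mol, inside the margin; without the 3.8 kcal/mol of the rule the gap is 3.1 kcal/mol.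

How often such an estimate holds was counted on some computed cases of the class; for further cases it may hold less often.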